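`O=C1CC[N+:7](=[CH2:9])[N-:8]1.C1CC1[CH:1]=[CH2:2]`

On one side of the drawing, a methylene carbon, C9, is double-bonded to the ring nitrogen N7, which bears the formal positive charge. Next to N7 stands N8, which bears the formal negative charge and is bonded to the carbonyl carbon of the five-membered ring. On the other side, a cyclopropyl group sits on the alkene carbon C1, and the other alkene carbon, C2, is a bare methylene end. The step as drawn is `O=C1CC[N+:7](=[CH2:9])[N-:8]1.C1CC1[CH:1]=[CH2:2]>>O=C1CC[N:7]2[CH2:9][C@@H:1](C3CC3)[CH2:2][N:8]12`. The step drawn here, read from left to right, is a 1,3-dipolar cycloaddition of an azomethine imine to an alkene. Two bonds form, C9-C1 and N8-C2. C9-N7 drops to a single bond, and C1-C2 drops to a single bond.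

From the structures alone, what height of barrier would one expect? The forecaster reasoned that the alkene carried no electron-withdrawing activating group. It expected only a moderate frontier-orbital match and a barrier typical of an unactivated alkene meeting a stabilized cyclic dipole. As for the energy of the whole step, the forecaster reasoned that one pi bond and the delocalized dipole would give way to two new sigma bonds. It expected the relief of charge separation to make the step strongly downhill, tempered by the loss of amide-like delocalization.

Energies are given in electronic energy at ωB97M-V/def2-TZVP//B3LYP-D3(BJ)/def2-SVP in the gas phase and a barrier is counted from the separated molecules, unless something else is named. The calculation locates an exo transition state, and for this saddle point it finds a barrier of 11.7 kcal/mol at ωB97M-V/def2-TZVP//B3LYP-D3(BJ)/def2-SVP in the gas phase, in electronic energy, above the separated molecules. On the height of this climb, the blind forecast of 17.0 kcal/mol for the barrier in electronic energy above the separated molecules at ωB97M-V/def2-TZVP//B3LYP-D3(BJ)/def2-SVP in the gas phase came out 5.3 kcal/mol too high.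

That figure is one of several correct ways to quote the same saddle point. Zero-point energy comes in next, giving a barrier of 13.3 kcal/mol at ωB97M-V/def2-TZVP//B3LYP-D3(BJ)/def2-SVP in the gas phase, in electronic energy with zero-point energy, above the separated molecules. The enthalpy scale places a barrier of 12.5 kcal/mol at ωB97M-V/def2-TZVP//B3LYP-D3(BJ)/def2-SVP in the gas phase, in enthalpy, above the separated molecules. Set against the bare electronic value, at B3LYP-D3(BJ)/def2-SVP in the gas phase, enthalpy in place of electronic energy moves the barrier, counted from the separated molecules, by 0.8 kcal/mol: the two values count as about the same. The step to free energy is the one that changes the quoted figure visibly, with a barrier of 27.2 kcal/mol at ωB97M-V/def2-TZVP//B3LYP-D3(BJ)/def2-SVP in the gas phase, in free energy (harmonic, 1 atm), above the separated molecules. At B3LYP-D3(BJ)/def2-SVP in the gas phase, free energy (harmonic, 1 atm) in place of electronic energy raises the barrier, counted from the separated molecules, by 15.5 kcal/mol.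

The treatment of low modes after Grimme gives each vibration an entropy between that of a harmonic oscillator and that of a free rotor, closer to the rotor the softer the vibration, while zero-point energy and enthalpy stay harmonic. Applied to this saddle point, it yields a barrier of 27.1 kcal/mol at ωB97M-V/def2-TZVP//B3LYP-D3(BJ)/def2-SVP in the gas phase, in free energy (low modes after Grimme, 1 atm), above the separated molecules. The remaining choice is the standard state. Harmonic free energy on the molar standard state yields a barrier of 25.3 kcal/mol at ωB97M-V/def2-TZVP//B3LYP-D3(BJ)/def2-SVP in the gas phase, in free energy (harmonic, 1 M), above the separated molecules. With the low modes treated after Grimme, the molar figure is a barrier of 25.2 kcal/mol at ωB97M-V/def2-TZVP//B3LYP-D3(BJ)/def2-SVP in the gas phase, in free energy (low modes after Grimme, 1 M), above the separated molecules.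

The path ends in the product. The step has a -36.9 kcal/mol reaction energy at ωB97M-V/def2-TZVP//B3LYP-D3(BJ)/def2-SVP in the gas phase, in electronic energy, between the minima at the two ends of the path. The calculation also holds a -32.7 kcal/mol reaction energy at B3LYP-D3(BJ)/def2-SVP in the gas phase, in electronic energy, between the minima at the two ends of the path. The two sides show a -44.5 kcal/mol reaction energy at ωB97M-V/def2-TZVP//B3LYP-D3(BJ)/def2-SVP in the gas phase, in electronic energy, between the separate, relaxed molecules of the two sides. The blind forecast of -43.0 kcal/mol for the reaction energy in electronic energy between the separate, relaxed molecules of the two sides at ωB97M-V/def2-TZVP//B3LYP-D3(BJ)/def2-SVP in the gas phase came out 1.5 kcal/mol too high, which counts as a hit.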